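The two partners differ by one ring atom. The pyrrolide `c1[n-:9]ccc1` has a five-membered ring of four carbons and one nitrogen, N9, which bears the negative charge. The pyrazolide `c1cc[n-:9]n1` has a five-membered ring too, but the ring carbon on one side of N9 is replaced by a nitrogen. Each step is an attack of an anion at a halogen-bearing aromatic carbon.

The substrate is the same in both reactions: `c1c(-c2ccc(cc2)C(C)C)c(C#N)[c:4](nc1-c1cc2CCCCc2cc1)[Cl:3]`. In its six-membered ring, C4 carries Cl3 and stands between the ring nitrogen and the carbon with the cyano group.

Which reacting atoms belong to the change? The two reactions as drawn are `c1c(ccc(C(C)C)c1)-c1c(C#N)[c:4]([Cl:3])nc(-c2cc3CCCCc3cc2)c1.c1[n-:9]ccc1>>C(c1ccc(-c2cc(n[c:4](c2C#N)-[n:9]2cccc2)-c2cc3CCCCc3cc2)cc1)(C)C.[Cl-:3]` and `c1(-c2c([c:4](nc(-c3ccc4CCCCc4c3)c2)[Cl:3])C#N)ccc(cc1)C(C)C.n1[n-:9]ccc1>>c1(-c2ccc(C(C)C)cc2)cc(n[c:4](-[n:9]2cccn2)c1C#N)-c1cc2CCCCc2cc1.[Cl-:3]`. In each, C4-N9 forms and C4-Cl3 breaks, and chloride is the second product. Of the three reacting atoms, only N9 sits in the altered ring, and the replaced atom is its direct neighbour. C4 and Cl3 belong to the unchanged substrate.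

What does this one atom do to the barrier? Does it alter the bond at N9, the bond to Cl3, or the energy of the whole step?

The barrier comes at the start of these questions. Throughout, counting starts at the complex of the two partners, in gas-phase electronic energy. OrbMol v2 (a neural network potential) yielded coordinates and energies. For this pair, going from the pyrazolide member to the pyrrolide member lowers the barrier by 11.4 kcal/mol, from 20.5 kcal/mol to 9.1 kcal/mol. The barrier starts from one arrangement and conformer of the partners, and a lower one may exist.

Now the transition states. The replaced atom is bonded to N9, and the bond to ask about next is the one that N9 makes to the substrate. How long is C4-N9 in each saddle point? In the optimised structures, C4-N9 at the transition state of the pyrrolide member, 2.10 Å, is longer than that bond at the transition state of the pyrazolide member, 2.06 Å.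

The other bond lies one atom further from the altered ring, on the substrate side. How long is C4-Cl3 in each saddle point? Here C4-Cl3 at the transition state of the pyrazolide member, 1.76 Å, and that bond at the transition state of the pyrrolide member, 1.76 Å, are about the same.

One question remains: how do the two products compare in energy with their reactants? For the whole step, the reaction energy between the two end minima, the products lying together as one complex for the pyrazolide member, -13.9 kcal/mol, is higher than that for the pyrrolide member, -36.5 kcal/mol. The potential was trained to match ωB97M-V with def2-TZVPD. The energy of the saddle point was lowered by three tenths of a kcal/mol, a correction fitted to DFT on related steps.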